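I start at the reactant end, with every bond still as drawn. The molecule is `NC(=O)[N:4]([NH2:1])[CH2:9][OH:6]`. N4 sits in the middle. It carries the amide carbonyl group, the amino nitrogen N1 and the methylene carbon C9. C9 carries the hydroxyl oxygen O6. N1 carries H1.

Now the product side: `[H]/[N:1]=[N+:4](\C(N)=O)[CH2-:9]` and water, `[OH2:6]`. I read off what must happen. C9-O6 breaks. N1-H1 breaks. O6-H1 forms. That makes two bonds that break and one that forms. The oxygen leaves with its own hydrogen and picks up H1 on the way out. In the drawn product N4 bears a formal positive charge and C9 a formal negative one.

I trace the reacting atoms: N1, N4, C9, O6, H1. At the transition state they form a ring of five atoms.

My questions are these. Where on the path does the transition state lie? Do the bonds change in one go or in separate phases? How do the two bonds to H1 stand against each other at the top? How high is the climb?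

I fix my terms. For the bonds, by bond order is meant the Wiberg bond order in the IAO basis. For the energies, unless something else is named, an energy here is an electronic energy at B3LYP-D3(BJ)/def2-SVP in the gas phase, and a barrier is counted from the minimum at the reactant end of the path.

I walk in from the reactant end and stop in the middle of the stretch. There I look at the gap between C9 and O6, and at where H1 stands between N1 and O6. The calculation finds that at 49% of the stretch of the path in which the bonds change the electronic energy at B3LYP-D3(BJ)/def2-SVP in the gas phase is 48.8 kcal/mol above the minimum at the reactant end of the path, with O6-H1 at 1.62 Å (bond order 0.15), C9-O6 at 1.95 Å (0.66), N1-H1 at 1.06 Å (0.77).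

Next I look for the top. In the computed path the transition state comes at 72% of the stretch of the path in which the bonds change. That is a place on the stretch; what about the bonds themselves? Judged by how far the bond changes have come, the transition state is late.

Now the hydrogen at that point. It has one bond to give up and one to make, and at the transition state, O6-H1 and N1-H1 are about equally far along.

What is the shape of the whole change? Along the path the bonds change in one stage.

Then the height. The top of this path amounts to a 62.7 kcal/mol barrier in electronic energy above the minimum at the reactant end of the path at B3LYP-D3(BJ)/def2-SVP in the gas phase. A single-point energy on the same geometries yields a 66.2 kcal/mol barrier in electronic energy above the minimum at the reactant end of the path at ωB97M-V/def2-TZVP//B3LYP-D3(BJ)/def2-SVP in the gas phase.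

I go on past the top to the end of the stretch. What I want to see there is the water: how close H1 has come to O6, what is left between C9 and O6, and how much N1 still holds of H1. On the product side, at 100% of the stretch of the path in which the bonds change the electronic energy at B3LYP-D3(BJ)/def2-SVP in the gas phase is 52.5 kcal/mol above the minimum at the reactant end of the path, with O6-H1 at 1.00 Å (bond order 0.73), C9-O6 at 2.35 Å (0.09), N1-H1 at 1.72 Å (0.16).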